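The bonds to be made and broken are read from the labelled reaction `CO[C:9](=[O:6])[N-:2][N+:7]#[C:4]c1cccc(F)c1>>CO[c:9]1[o:6][c:4](-c2cccc(F)c2)[n:7][n:2]1`. As drawn, from left to right, this step is a ring closure of an N-acyl nitrile imine to a 1,3,4-oxadiazole. The ring closes through the carbonyl oxygen of the alkoxycarbonyl group on nitrogen, not through that group's alkoxy oxygen. The one new bond, C4-O6, joins the carbonyl oxygen to the carbon at the far end of the chain, and no bond breaks. The remaining changes are changes of bond order: C9-O6 drops to a single bond, N2-C9 rises to a double bond, and the triple bond C4-N7 becomes a double bond. The reactant is drawn with two formal charges of opposite sign, the negative one on N2 and the positive one on N7. N2 is bonded to N7 and to the carbonyl carbon C9, which bears a methoxy group as well as O6. C4 carries a phenyl ring with fluorine in the meta position. The product is a neutral five-membered ring made up of O6, C4, N7, N2 and C9, drawn with no formal charge on either nitrogen. No structure was relaxed in a solvent model: each such model acts on the gas-phase geometries as they are; every barrier here is an electronic energy at B3LYP-D3(BJ)/def2-SVP; the zero of every barrier is the reactant at its lowest located minimum. For this step the calculation gives a barrier of 11.5 kcal/mol in the gas phase and of 12.7 kcal/mol in a conductor-like polarizable continuum model of acetonitrile: a change of +1.2 kcal/mol. Taking the 134 counted steps of the class together, the shift of the barrier has +1.5 kcal/mol as its median and +0.6 kcal/mol to +1.9 kcal/mol as the span of eight in ten; this step is one of the counted; it lies within that span. As for a further step of this class, its barrier in the gas phase plus 1.5 kcal/mol stands for the one in the conductor-like model of acetonitrile; the margin that goes with the estimate is 0.9 kcal/mol, the span's greatest distance from the median; the margin tells how well the one medium's barrier can stand in for the other's, nothing on the continuum model's accuracy; at 0.9 kcal/mol the margin is over half of the median's 1.5 kcal/mol: the rule says which way the barrier shifts rather than how far. For the step at hand, 11.5 kcal/mol plus 1.5 kcal/mol gives 13.0 kcal/mol; the barrier computed in the conductor-like model of acetonitrile is 12.7 kcal/mol; the gap, 0.3 kcal/mol, lies inside the margin; with nothing added the gap would be 1.2 kcal/mol.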